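`C[c:7]1[n:9][c:5](N)[c:3](O)[n:6]1C`

C5-C7 has to be made and N6-C7 has to be broken in this step: `C[c:7]1[n:9][c:5](N)[c:3](O)[n:6]1C>>C[C:7]1=[N:9][C:5]1(N)/[C:3](O)=[N:6]/C`. Its class: steps of two public data sets, computed anew, in which bonds between the same elements form, break and change their order in the same pattern.

What is the starting molecule? The reactant, `C[c:7]1[n:9][c:5](N)[c:3](O)[n:6]1C`, is a neutral imidazole, a five-membered ring that runs from C7 through N9, C5, C3 and N6 back to C7. Four of the ring atoms carry a group: a methyl group on C7, an amino group on C5, a hydroxy group on C3 and a methyl group on N6. N9 carries no group.

Where do the two ends of the new bond stand? C5 and C7 are both ring atoms, and each is bonded to N9. They are not bonded to each other in the reactant.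

Where does the bond that breaks stand? N6-C7 is the ring bond between the two atoms that bear methyl groups. Once it is lost, N6 is attached to the rest of the molecule through C3 alone.

Which other bonds change? Four ring bonds stay in place and change their order. C3-C5 drops to a single bond, and C5-N9 drops to a single bond. N6-C3 rises to a double bond, and C7-N9 gains double-bond character.

What is new in the product? The product, `C/[N:6]=[C:3](\O)[C:5]1(N)[N:9]=[C:7]1C`, is an azirine: a three-membered ring of C5, N9 and C7 with a double bond between C7 and N9. C5 now has four neighbours, and one of them is C3, the carbon of an open chain. C3 bears the hydroxy group and a double bond to N6, which bears its methyl group.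

On geometries from B3LYP-D3(BJ)/def2-SVP throughout: electronic energies in the gas phase, with barriers from the minimum at the reactant end of the path.

Between B3LYP/def2-SVP and B3LYP-D3(BJ)/def2-SVP this step's barrier moves by +0.3 kcal/mol: from 92.2 kcal/mol to 92.5 kcal/mol.

Eight of ten of the 52 steps of its class computed alike show a move between -0.2 kcal/mol and +0.5 kcal/mol, with a median of +0.2 kcal/mol: this step lies inside that span.

Between B3LYP/def2-SVP and B3LYP-D3(BJ)/def2-SVP the class's median move is small, +0.2 kcal/mol: on a next step of this class computed alike it is the allowance that counts: 0.4 kcal/mol around the barrier at B3LYP/def2-SVP with the median added, as in eight of ten or more of these steps.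

This step's own sum, 92.4 kcal/mol, misses its barrier at B3LYP-D3(BJ)/def2-SVP by 0.1 kcal/mol: within the allowance; with nothing added the two barriers lie 0.3 kcal/mol apart; this step is one of the 52 steps counted.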